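The forecaster saw the structures, the bonds that change, the level and the medium, and it saw no number from the calculation. The step it was given is `CC[C:8](=[O:9])/[CH:3]=[C:6](/C)[O:1][C:5](=O)c1cccnc1>>CC/[C:8]([O:9][C:5](=O)c1cccnc1)=[CH:3]/[C:6](C)=[O:1]`.

The step drawn here, read from left to right, is a 1,5-shift of an acyl group between the two oxygens of an enol ester of a 1,3-dicarbonyl compound.

What moves, and what stays in place? In the reactant, C5 is the carbonyl carbon that carries the pyridine ring, and it is bonded to O1. O1 is bonded to C6, which also carries a methyl group. C6 is joined by a double bond to C3, and C3 is joined to C8, which carries an ethyl group and the carbonyl oxygen O9. O9-C5 forms and O1-C5 breaks. C3-C6 drops to a single bond and C8-C3 rises to a double bond. O9-C8 drops to a single bond and C6-O1 rises to a double bond.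

What might one make of this from the drawing alone? The forecaster reasoned that the two ends differed only in where the ethyl and the methyl group sat, and that they should lie close in energy. The forecaster concluded that the transition state should be central. It expected O1-C5 and O9-C5 to stretch to comparable lengths at the saddle point. It guessed that O9-C5 would be slightly the longer because the acyl carbon should still lean toward O1. The forecaster reasoned that the acyl group would have to bend out of plane while a strong carbon-oxygen bond partly broke. It argued that this cost would have to be paid without any catalysis.

The energies come next, on these terms: the level is ωB97M-V/def2-TZVP//B3LYP-D3(BJ)/def2-SVP in the gas phase and the energies are given in electronic energy, unless something else is named; a barrier is counted from the minimum at the reactant end of the path.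

What separates the two ends of the path? The calculation gives a reaction energy of 0.4 kcal/mol in electronic energy between the minima at the two ends of the path at ωB97M-V/def2-TZVP//B3LYP-D3(BJ)/def2-SVP in the gas phase.

How high is the barrier of the step? With the saddle point and the minima on both sides kept as optimised at B3LYP-D3(BJ)/def2-SVP, the barrier in electronic energy above the minimum at the reactant end of the path in the gas phase comes to 15.0 kcal/mol at B3LYP-D3(BJ)/def2-SVP, 14.5 kcal/mol at PBE0-D3(BJ)/def2-SVP, 14.0 kcal/mol at PBE0-D3(BJ)/def2-TZVP, 16.5 kcal/mol at ωB97X-D/6-311+G(d,p) and 16.0 kcal/mol at ωB97M-V/def2-TZVP. The blind forecast of 31.0 kcal/mol for the barrier in electronic energy above the minimum at the reactant end of the path at ωB97M-V/def2-TZVP//B3LYP-D3(BJ)/def2-SVP in the gas phase was 15.0 kcal/mol too high.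

How long is the bond that breaks? O1-C5 begins the path with an O1-C5 distance of 1.38 Å at the reactant end of the path. The optimised saddle point has an O1-C5 distance of 1.72 Å at the transition state. The forecast of 1.90 Å for O1-C5 was 0.18 Å too long.

And the bond that forms? The same structure has an O9-C5 distance of 1.72 Å. The forecast of 1.96 Å for O9-C5 was 0.24 Å too long. The path ends with an O9-C5 distance of 1.38 Å at the product end of the path. O9-C5 at the transition state, 1.72 Å, and O1-C5, 1.72 Å, are about the same.

What do the electrons do meanwhile? The bond orders are of Wiberg's kind, in the IAO basis and the charges are IAO charges, at B3LYP-D3(BJ)/def2-SVP. The saddle point carries an O1-C5 bond order of 0.50 at the transition state and an O9-C5 bond order of 0.49. Along the carbon chain it shows a C8-C3 bond order of 1.36 and a C3-C6 bond order of 1.36. The carbon-oxygen bonds of the skeleton stand with a C6-O1 bond order of 1.39 and an O9-C8 bond order of 1.38. The charges on the two oxygens begin with O9 with a charge of -0.43 e at the reactant end of the path and O1 with a charge of -0.33 e. The saddle point then has O9 with a charge of -0.38 e at the transition state and O1 with a charge of -0.38 e.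

Where on the path does the saddle point stand? The path has a single stage. Along the path O1-C5 and O9-C5 change together. On average the two forming and breaking bonds stand at 50% of their change in bond order at the transition state. The blind forecast that the transition state would be central holds: the saddle point is central.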